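Take the reaction as drawn, `c1cc([C:5](/[CH:3]=[CH:4]\[CH:9]=[CH2:6])=[CH2:8])ccn1>>c1cc([C:5]2=[CH:3][CH:4]=[CH:9][CH2:6][CH2:8]2)ccn1`, and look at the groups on its reacting atoms. What sits on C5? Three things: a pyridine ring, joined through the carbon opposite its nitrogen; the methylene carbon C8, held by a double bond; and C3, held by a single bond. What sits on the other reacting atoms? C3, C4 and C9 each carry one hydrogen, and C6, like C8, is a methylene end. So the pyridine ring is the one substituent on this chain, and it stands on C5, right next to the end carbon C8.

Now read along the chain. Starting at C8, you meet a double bond to C5, a single bond to C3, a double bond to C4, a single bond to C9 and a double bond to C6. That makes six carbons with three double bonds in alternation, a conjugated triene. The middle double bond, C3-C4, is drawn cis, with C5 and C9 on the same side of it.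

What do you find on the product side? You find a six-membered carbon ring, and the pyridine ring still stands on C5. One molecule goes in and one comes out, with the same atoms. Which atoms are newly joined? C6 and C8, the two methylene ends, are now neighbours in the ring, and no bond breaks. The ring as drawn holds two double bonds, and they are not where the chain had its three. How high, then, is the pass between chain and ring?

Each number in a solvent rests on single points at the gas-phase geometries, in electronic energy at B3LYP-D3(BJ)/def2-SVP, and is set against the gas phase; the barrier is counted from the minimum at the reactant end of the path; up to 0.5 kcal/mol counts as about the same. The bond to watch along this path is C6-C8, the one that forms. The calculation gives a barrier of 18.6 kcal/mol in the gas phase. The conductor-like model lowers the barrier by 0.4 kcal/mol in acetonitrile and lowers it by 0.2 kcal/mol in toluene: both count as about the same as in the gas phase. SMD lowers the barrier by 1.1 kcal/mol in acetonitrile and lowers it by 0.8 kcal/mol in toluene. Between the conductor-like model and SMD the barrier differs most for acetonitrile: by 0.7 kcal/mol, SMD's being the lower. The charges are IAO charges. The labelled atoms are the six chain carbons C3, C4, C5, C6, C8 and C9: C6-C8 forms, C9-C4 and C3-C5 each rise to a double bond, and C4-C3, C5-C8 and C6-C9 each drop to a single bond. At the transition state the labelled atoms bear about as much charge, signs aside, as at the reactant end of the path. Of every 100 steps computed alike whose labelled atoms bear about as much charge, signs aside, at the transition state, acetonitrile in the conductor-like model lowers the barrier in 48, leaves it about the same in 35 and raises it in 17: this step is one of the 35 with about the same barrier; in SMD acetonitrile lowers this step's barrier.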